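`CC[C+]([CH:7]=[CH2:2])/[CH:5]=[CH:6]/CC`

The bond that has to be made is C2-C6, and we put the whole step on the board to see where it goes: `CC[C+]([CH:7]=[CH2:2])/[CH:5]=[CH:6]/CC>>CCC1=[CH:5][C@@H:6](CC)[CH2:2][CH+:7]1`. C2 is the methylene end of the vinyl arm. C6 is the end carbon of the other arm, and it bears an ethyl group. Between the two arms sits the cationic carbon, which has no label and carries an ethyl group of its own. No bond between two atoms is drawn as breaking outright. C2-C7 drops to a single bond, and C5-C6 drops to a single bond. On the right-hand side, the unlabelled carbon is doubly bonded to C5, and the formal charge stands on C7. The product is a five-membered ring cation with one stereocentre.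

The step drawn here, read from left to right, is a 4 pi electrocyclic ring closure of a pentadienyl cation.

Now we can ask what we came to ask. How high is the climb to this saddle point? And when we quote that climb, how many different numbers can one and the same saddle point give us? We need to fix our terms before we write anything down. Our convention is this: unless something else is named, an energy here is an electronic energy at ωB97M-V/def2-TZVP on geometries from B3LYP-D3(BJ)/def2-SVP in the gas phase, and a barrier is counted from the reactant at its lowest located minimum. On that footing, the calculation places a 9.9 kcal/mol barrier in electronic energy above the reactant at its lowest located minimum at ωB97M-V/def2-TZVP//B3LYP-D3(BJ)/def2-SVP in the gas phase.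

Let us keep the structures exactly as they are and change only the method that assigns them an energy. On the geometries optimised at B3LYP-D3(BJ)/def2-SVP, the saddle point's and those of the minima on both sides, the barrier in electronic energy above the reactant at its lowest located minimum in the gas phase comes to 13.1 kcal/mol at B3LYP-D3(BJ)/def2-SVP, 11.1 kcal/mol at M06-2X/def2-TZVP, 9.7 kcal/mol at PBE0-D3(BJ)/def2-TZVP and 9.9 kcal/mol at ωB97M-V/def2-TZVP. How large is each shift, taken from the level that built the geometries? We go through two of them. For the first, set against B3LYP-D3(BJ)/def2-SVP, M06-2X/def2-TZVP//B3LYP-D3(BJ)/def2-SVP lowers the barrier, counted from the reactant at its lowest located minimum, by 2.0 kcal/mol, both in electronic energy in the gas phase. For the second, set against B3LYP-D3(BJ)/def2-SVP, PBE0-D3(BJ)/def2-TZVP//B3LYP-D3(BJ)/def2-SVP lowers the barrier, counted from the reactant at its lowest located minimum, by 3.4 kcal/mol, both in electronic energy in the gas phase.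

The medium comes last, and we return to the level of the geometries for it. Four continuum treatments are on the board, and we take them as two pairs. In the first pair, going from the gas phase to a conductor-like polarizable continuum model of toluene at B3LYP-D3(BJ)/def2-SVP, in electronic energy, lowers the barrier, counted from the reactant at its lowest located minimum, by 1.1 kcal/mol. Its partner reads across directly: going from the gas phase to the SMD (solvation model based on density) continuum model of toluene at B3LYP-D3(BJ)/def2-SVP, in electronic energy, lowers the barrier, counted from the reactant at its lowest located minimum, by 1.5 kcal/mol. We turn now to the second medium. Here, going from the gas phase to a conductor-like polarizable continuum model of acetonitrile at B3LYP-D3(BJ)/def2-SVP, in electronic energy, lowers the barrier, counted from the reactant at its lowest located minimum, by 2.0 kcal/mol. With the other model, going from the gas phase to the SMD (solvation model based on density) continuum model of acetonitrile at B3LYP-D3(BJ)/def2-SVP, in electronic energy, lowers the barrier, counted from the reactant at its lowest located minimum, by 2.6 kcal/mol.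

Where does the step lead, then, once the ring has closed? The closure has a reaction energy of -10.1 kcal/mol in electronic energy between the minima at the two ends of the path at B3LYP-D3(BJ)/def2-SVP in the gas phase. It has a reaction energy of -13.5 kcal/mol in electronic energy between the minima at the two ends of the path at ωB97M-V/def2-TZVP//B3LYP-D3(BJ)/def2-SVP in the gas phase.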